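`N#C[C:5]1=[C:11](C#N)[C@@:10]2(c3ccoc3)[CH:7]=[CH:2][C@@H:9]1[CH2:3][CH2:1]2`

Which bonds between the labelled atoms have to be broken and which made, C10-C1, C9-C3 and C3-C1 among them, in `N#C[C:5]1=[C:11](C#N)[C@@:10]2(c3ccoc3)[CH:7]=[CH:2][C@@H:9]1[CH2:3][CH2:1]2>>N#C[c:5]1[c:11](C#N)[c:10](-c2ccoc2)[cH:7][cH:2][cH:9]1.[CH2:3]=[CH2:1]`?

The step drawn here, read from left to right, is a retro-Diels-Alder loss of an alkene from a bicyclooctadiene to an arene.

The two bonds that break are C10-C1 and C9-C3, and no bond forms between atoms that were apart in the reactant. The reactant has two bridgehead carbons, C10 and C9, linked by three two-carbon bridges: C11 and C5 joined by a double bond, C7 and C2 joined by a double bond, and the methylene pair C1 and C3 joined by a single bond. Any two of the bridges close a six-membered ring. C10 carries the furyl group and has no hydrogen, while C9 carries one hydrogen. C11 and C5 each carry a cyano group, with C11 bonded to C10 and C5 bonded to C9. C7 and C2 each carry one hydrogen, with C7 bonded to C10 and C2 bonded to C9. C1 is bonded to C10, C3 is bonded to C9, and each of the two carries two hydrogens.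

With C10-C1 and C9-C3 gone, C3-C1 rises to a double bond, and C1 and C3 make up the ethene. C10-C11, C10-C7, C5-C9 and C9-C2 gain double-bond character, and C11-C5 and C2-C7, the double bonds of the reactant, end as ring bonds of the arene. New in the larger product is the arene ring through C10, C11, C5, C9, C2 and C7, with the furyl group on C10, cyano groups on C11 and C5, and one hydrogen each on C9, C2 and C7.

B3LYP-D3(BJ)/def2-SVP, gas phase, for energies, geometries and harmonic frequencies alike; in this class one molecule passes through the saddle point, and both barriers count from the reactant at its lowest located minimum.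

Vibrations keep half a quantum each even at absolute zero: the zero-point energy; its change on the way to the saddle point goes into the barrier.

This reaction's barrier: 27.6 kcal/mol in electronic energy, 25.0 kcal/mol with zero-point energy; the correction is -2.6 kcal/mol.

Over 113 counted reactions of the class: a median of -2.7 kcal/mol, -3.0 kcal/mol to -2.5 kcal/mol for four in five.

Among these reactions a correction of -2.7 kcal/mol brought the electronic barrier to the one with zero-point energy, within a margin of 0.3 kcal/mol, in at least four cases in five.

Here: 27.6 kcal/mol less 2.7 kcal/mol leaves 24.9 kcal/mol, against 25.0 kcal/mol computed: 0.1 kcal/mol apart, inside the margin. With the geometries unchanged, a better level, ωB97M-V/def2-TZVP, gives this step an electronic barrier of 34.8 kcal/mol.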